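`C[N+:4]([BH3-:3])=[C:8](C1OCCO1)C1OCCO1`

The bonds to settle are H3-C8 and B3-H3, in the reaction `C[N+:4]([BH3-:3])=[C:8](C1OCCO1)C1OCCO1>>C[N:4]([BH2:3])[CH:8](C1OCCO1)C1OCCO1`.

As drawn, from left to right, this step is a hydride shift from boron to carbon in the Lewis adduct of a borane and an imine. The step starts from the Lewis adduct of the borane and the imine, and the B-N bond stays; the saddle point and the path are computed here for that adduct alone, in the gas phase.

What is the molecule on the left? It is one species that carries two opposite formal charges: the plus stands on N4 and the minus on B3. N4 is joined to C8 by a double bond, and B3 bears three hydrogens, H3 among them.

What else sits at the reacting atoms? C8 bears two identical groups. Each is a five-membered dioxolane ring with two oxygen atoms, joined to C8 through the ring carbon that is bonded to both oxygens. N4 bears a methyl group.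

What is the molecule on the right? It is again one species, now with no formal charge on any atom. B3 bears two hydrogens and has three neighbours in all, where the left side gives it four. C8 bears the former H3 and has four neighbours, where the left side gives it three.

Which bonds differ between the two sides? H3-C8 is the new bond on the product side. B3-H3 is lost. C8-N4 drops to a single bond. H3 is the atom that changes its partner, from boron on the left to carbon on the right.

Both reaction energies are taken between the reactant and the product, each at its lowest located minimum, the reactant side's energy being taken off the product side's; a single level serves throughout, B3LYP-D3(BJ)/def2-SVP in the gas phase, for geometries and harmonic frequencies too; the class is one in which one molecule becomes another. This step has an electronic reaction energy of -32.3 kcal/mol; with zero-point energy it stands at -30.3 kcal/mol: a correction of +2.0 kcal/mol. The correction is a change in zero-point energy, the energy that every vibration keeps even at absolute zero: no molecule is gained or lost here, so the correction reflects stiffer or softer vibrations, not more or fewer of them. Over 14,077 computed steps of every class in which one molecule becomes another (up to 26 non-hydrogen atoms), the corrections have their median at 0.0 kcal/mol; -0.9 kcal/mol to +1.8 kcal/mol holds four in five; for any such step of a class not counted here the electronic reaction energy stands as the estimate; margin 1.8 kcal/mol. Narrowed to this class (90 counted steps) the median correction is +1.8 kcal/mol and four in five fall between +1.1 kcal/mol and +2.8 kcal/mol; this step lies inside that range. For a further step of the class: add 1.8 kcal/mol to its electronic reaction energy to obtain the one with zero-point energy; margin 1.0 kcal/mol, that range's farthest reach from its median; neither margin says how accurate a reaction energy is at this level: each measures the spread of the correction. Here the rule by the count of molecules leaves -32.3 kcal/mol as it stands, and the calculation gives -30.3 kcal/mol: a gap of 2.0 kcal/mol, outside that rule's margin of 1.8 kcal/mol. With the class known, -32.3 kcal/mol plus 1.8 kcal/mol comes to -30.5 kcal/mol, which leaves 0.2 kcal/mol to the computed -30.3 kcal/mol, inside the class's margin of 1.0 kcal/mol; on this step the class's rule is the closer of the two.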